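Picture yourself in the forecaster's seat. What could it see? It had the drawn reactant `C[C:5](C)([OH:1])[NH:8][C:2](=O)O`, the two products `CC(C)=N` and `O=C(O)O`, the list of bonds that change, and the kind of calculation that was to follow. What could it not see? Any energy, any length, any bond order of the saddle point.

Read the structures with me. C5 carries two methyl groups, the hydroxyl oxygen O1 and the nitrogen N8. N8 is in turn bonded to C2, the carbon of a carbamic acid group with its own carbonyl oxygen and its own hydroxyl group. On the product side O1 sits on C2, and C5 and N8 are left with a double bond between them. So C2-O1 forms, N8-C2 breaks, C5-O1 breaks, and C5-N8 rises to a double bond. The four atoms O1, C5, N8 and C2 close a ring of four at the transition state.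

How did the reasoning go from there? The forecaster reasoned that a four-membered arrangement gives poor overlap for the migrating oxygen, so that the barrier should be high for a neutral molecule with no helper. It expected the two methyl groups and the nitrogen lone pair to support an iminium-like centre at C5, so that the departure of O1 from C5 should be the easiest part. The forecaster thought that C2 would accept the incoming oxygen reasonably well, and that the new bond would be only partly made at the saddle point. The amide-type bond from N8 to C2 was expected to stretch only slightly from its usual value, and it should break after the oxygen had largely arrived. Weighing one bond against the others, the forecaster concluded that the transition state would be central. From the four-centre geometry and the cost of disturbing the amide-type bond it guessed its barrier.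

Now to the optimised structures, beginning with geometry. Is this a true saddle point? It has a single imaginary frequency of 493i cm-1. Which stretches carry that motion? C5-O1 makes up 45% of the stretching of the three forming and breaking bonds in the imaginary mode, and C2-O1 makes up 43% of the stretching of the three forming and breaking bonds in the imaginary mode.

Take the new bond. The saddle point shows a C2-O1 distance of 1.68 Å at the transition state, on the way to a C2-O1 distance of 1.35 Å at the product end of the path. On this length, the blind forecast of 1.95 Å for C2-O1 at the transition state came out 0.27 Å too long.

Next, the bond from nitrogen to the acid carbon. It starts from an N8-C2 distance of 1.35 Å at the reactant end of the path, and the calculation finds an N8-C2 distance of 1.58 Å at the transition state. The forecast of 1.55 Å for N8-C2 came out 0.03 Å too short, which counts as a hit.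

The third bond had no length committed to it, but you want it for completeness. The hemiaminal bond goes from a C5-O1 distance of 1.40 Å at the reactant end of the path to a C5-O1 distance of 2.04 Å at the transition state.

How far has each bond come? For that you need a convention: bond orders are Wiberg bond orders in the IAO basis and charges are IAO charges, at B3LYP-D3(BJ)/def2-SVP. With it in hand, C5-O1 has covered 69% of the way to its product bond order at the transition state, while N8-C2 has covered 40% of the way to its product bond order. For the forming bond, C2-O1 has covered 53% of the way to its product bond order. Putting a single figure on it, on average the three forming and breaking bonds stand at 54% of their change in bond order. Where does that place the saddle point along the path? The blind forecast that the transition state would be central holds: this is a central transition state.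

A word on sequence: along the path C5-O1 changes before N8-C2, and the path has a single stage.

Only the energies remain, and again a convention comes with them: energies are given in electronic energy at ωB97M-V/def2-TZVP//B3LYP-D3(BJ)/def2-SVP in the gas phase, unless something else is named, and a barrier is counted from the minimum at the reactant end of the path. What does the step cost from end to end? The computed answer is a reaction energy of 6.6 kcal/mol in electronic energy between the minima at the two ends of the path at ωB97M-V/def2-TZVP//B3LYP-D3(BJ)/def2-SVP in the gas phase. How does the climb look with another functional on the same structures? You get a barrier of 68.6 kcal/mol in electronic energy above the minimum at the reactant end of the path at M06-2X/def2-TZVP//B3LYP-D3(BJ)/def2-SVP in the gas phase. The reference value for the climb is a barrier of 64.9 kcal/mol in electronic energy above the minimum at the reactant end of the path at ωB97M-V/def2-TZVP//B3LYP-D3(BJ)/def2-SVP in the gas phase. Against that number, the blind forecast of 39.0 kcal/mol for the barrier in electronic energy above the minimum at the reactant end of the path at ωB97M-V/def2-TZVP//B3LYP-D3(BJ)/def2-SVP in the gas phase came out 25.9 kcal/mol too low.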